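The bonds to be broken in `CC(=O)c1ccc([C@H:4]2[CH:1]=[CH:8][CH2:2][N:3]=[N:6]2)cc1>>CC(=O)c1ccc(/[CH:4]=[CH:1]\[CH:8]=[CH2:2])cc1.[N:3]#[N:6]` are C4-N6 and C2-N3, the two carbon-nitrogen bonds of the ring. As drawn, from left to right, this step is a retro-Diels-Alder loss of dinitrogen from a 3,6-dihydropyridazine to a diene. As drawn, no bond forms between atoms that were unbonded in the reactant; the remaining changes are changes of bond order in C4-C1, C8-C2, N3-N6 and C1-C8. The reactant `CC(=O)c1ccc([C@H:4]2[CH:1]=[CH:8][CH2:2][N:3]=[N:6]2)cc1` is a six-membered ring, read round as C4, C1, C8, C2, N3 and N6. N3 and N6 are joined by a double bond, and they are the two nitrogen atoms of the ring. C1 and C8 are joined by a double bond and bear one hydrogen each. C2 is a methylene carbon between C8 and N3, with two hydrogens and no other substituent. C4 stands between C1 and N6, bears one hydrogen and an aryl group, and is a stereocentre as drawn. The aryl group is a benzene ring with an acetyl group para to C4, and no bond of that acetyl group appears among the changes. The two carbons that give up nitrogen therefore differ: C4 bears the aryl group and C2 bears hydrogen alone. C1-C8 drops to a single bond, while C4-C1 and C8-C2 each rise to a double bond. The open-chain diene `[CH2:2]=[CH:8]/[CH:1]=[CH:4]\c1ccc(C(C)=O)cc1` ends in a methylene group at C2, and C4 now bears the aryl group and one hydrogen, with that aryl group cis to C8 across C4-C1. N3-N6 is a triple bond in the dinitrogen `N#N`, which is a separate molecule. Barriers from the reactant at its lowest located minimum, in electronic energy, in the gas phase, on geometries optimised at B3LYP-D3(BJ)/def2-SVP. -0.5 kcal/mol: by so much this step's barrier moves from B3LYP/def2-SVP, 8.8 kcal/mol, to B3LYP-D3(BJ)/def2-SVP, 8.3 kcal/mol. Among the 326 steps of its class computed alike the median move is -0.2 kcal/mol; between -0.8 kcal/mol and +0.4 kcal/mol lie eight of ten: this step lies inside that span. The class's median move, -0.2 kcal/mol, is small: what counts on a next step of this class computed alike is the allowance: the barrier at B3LYP/def2-SVP with the median added came within 0.6 kcal/mol of the barrier at B3LYP-D3(BJ)/def2-SVP in eight of ten or more of these steps. Held against this step: the sum, 8.6 kcal/mol, lies 0.3 kcal/mol from the barrier at B3LYP-D3(BJ)/def2-SVP, 8.3 kcal/mol: inside the allowance.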